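Which bonds have to break, and which others have to change, when `CC(=O)[C:1]1=[CH:9][C@H:7]2[O:6][C:3](=O)[C@:11]1(C(F)(F)F)[CH:4]=[CH:8]2>>O=[C:3]=[O:6].CC(=O)[c:1]1[c:11](C(F)(F)F)[cH:4][cH:8][cH:7][cH:9]1` is read from left to right?

Two bonds break, C11-C3 and C7-O6, and they are gone on the product side; the drawing shows no new bond between atoms that were unconnected on the left. The step drawn here, read from left to right, is a retro-Diels-Alder loss of carbon dioxide from the bicyclic adduct of a 2-pyrone and an alkyne.

Look at the reactant on the left. Its two bridgehead atoms are C7 and C11, and three bridges of two atoms each connect them. One bridge is C1 and C9, joined by a double bond. Another is C4 and C8, also joined by a double bond. The third is the ester bridge of O6 and C3, where C3 carries the carbonyl oxygen, and the two breaking bonds are the links that tie this bridge to the bridgeheads. C11, the carbon that gives up C3, carries the trifluoromethyl group. C7, the carbon that gives up O6, carries a hydrogen. C1, the alkene carbon bonded to C11, carries the acetyl group, while C9, C4 and C8 each carry a hydrogen.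

Two molecules stand on the right. One is carbon dioxide, made of C3, O6 and the carbonyl oxygen, and O6-C3 rises to a double bond. The other is a benzene ring closed through C1, C11, C4, C8, C7 and C9, with its acetyl and trifluoromethyl groups on adjacent carbons. In that ring, C11-C4, C11-C1, C8-C7 and C7-C9, drawn single on the left, gain double-bond character, and C4-C8 and C1-C9, drawn double on the left, become benzene ring bonds.

All energies are electronic energies in the gas phase; by reaction energy is meant the difference between the separate, relaxed molecules of the two sides; the geometries come from B3LYP-D3(BJ)/def2-SVP and stay the same at both levels. From M06-2X/def2-TZVP to ωB97M-V/def2-TZVP this step's reaction energy goes from -48.3 kcal/mol to -46.4 kcal/mol: the reaction energy shifts by +1.9 kcal/mol. Over 367 counted steps of this class, the median shift is +2.7 kcal/mol and eight of ten fall between +2.4 kcal/mol and +3.2 kcal/mol; this step is among those counted and lies under that span. Given a further step of the class, its reaction energy at M06-2X/def2-TZVP plus 2.7 kcal/mol stands for the one at ωB97M-V/def2-TZVP, with a margin of 0.5 kcal/mol (how far the span above reaches from its median); such a margin covers the move from one level to the other and says nothing of the error left at the second. On this step: -48.3 kcal/mol plus 2.7 kcal/mol gives -45.6 kcal/mol, where ωB97M-V/def2-TZVP gives -46.4 kcal/mol; 0.8 kcal/mol apart, outside the margin.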